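An ethyl carbon that changes partners: that, the forecaster thought on seeing the structures, should be a shift of an alkyl group from one terminus of a three-atom unit to the other. I set the structures side by side for myself. The reactant is `C/[CH:6]=[C:2](/N)[N:3](N)[CH2:7]C`. The product is `C[CH:6](/[C:2](N)=[N:3]/N)[CH2:7]C`. In the reactant C7 is bonded to N3. In the product C7 is bonded to C6. So C7-N3 breaks and C7-C6 forms. N3-C2 rises to a double bond. C2-C6 drops to a single bond. The reacting atoms C7, N3, C2 and C6 make a ring of four atoms at the saddle point.

Now the forecaster's reasoning. The forecaster pictured C7 bonded in part to both N3 and C6 at the transition state. It reasoned that an alkyl carbon has no lone pair and no pi system of its own to offer, so the bonding at the transition state should be weak. The forecaster thought the amino groups would help somewhat, with C6 expected to act as a nucleophilic site and N3 expected to take up the pair left behind. The forecaster concluded that the barrier would be large all the same. For the geometry it expected the forming bond to be long and the breaking bond to be stretched. The forecaster judged bond making and bond breaking to be balanced, so it guessed a central transition state.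

I turn to the geometry of the calculation. The saddle point shows C7-C6 at 2.48 Å and C7-N3 at 2.13 Å at the transition state. Next I ask how much bonding is left there. A word on definitions: the bond orders are of Wiberg's kind, in the IAO basis and the charges are IAO charges, at B3LYP-D3(BJ)/def2-SVP on the data set's geometries. The calculation gives C7-C6 with a bond order of 0.39 at the transition state and C7-N3 with a bond order of 0.40. The two bonds of the backbone come out as N3-C2 with a bond order of 1.46 and C2-C6 with a bond order of 1.21. On how far each has come: C7-C6 has made 39% of its change in bond order, and C7-N3 has made 59% of its change in bond order. I commit to the comparison: at the transition state, C7-N3 is further along than C7-C6. As a mean, on average the two forming and breaking bonds stand at 49% of their change in bond order at the transition state. On the charges, the calculation gives a charge of -0.16 e on C7, a charge of -0.24 e on N3 and a charge of -0.32 e on C6.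

Now I need energies. The convention: barriers are counted from the reactant as the data set optimised it on its own; unless something else is named they are given in electronic energy, in the gas phase, at B3LYP-D3/TZVP. The RGD1 data set reports no path followed from this saddle point at a DFT level; it assigned the saddle point to this reaction with a trained classifier; the energies, at B3LYP-D3/TZVP, are the set's own, and the bond orders and charges are ours, at B3LYP-D3(BJ)/def2-SVP on the set's geometries. The calculation gives a 67.7 kcal/mol barrier in electronic energy at B3LYP-D3/TZVP in the gas phase (above the reactant as the data set optimised it on its own). Between the two sides the calculation gives a reaction energy of -21.8 kcal/mol in electronic energy at B3LYP-D3/TZVP in the gas phase (between the molecules of the two sides, each as the data set optimised it on its own). For the way back the calculation gives a reverse barrier in electronic energy at B3LYP-D3/TZVP in the gas phase (above the product as the data set optimised it on its own) that comes to 89.5 kcal/mol.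

I go through the items one by one. On the forming bond: the blind forecast of 2.20 Å for C7-C6 at the transition state came out 0.28 Å too short. On the breaking bond: the forecast of 2.05 Å for C7-N3 came out 0.08 Å too short, which counts as a hit. On the position of the saddle point: the blind forecast that the transition state would be central holds: the saddle point is central. On the barrier: the blind forecast of 44.0 kcal/mol for the barrier in electronic energy at B3LYP-D3/TZVP in the gas phase (above the reactant as the data set optimised it on its own) came out 23.7 kcal/mol too low.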